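Question: how high is the barrier when a vinylic hydrogen of one alkene and an amine hydrogen of an enamine leave as dihydrogen while nitrogen binds the vinylic carbon, and what does the saddle point look like?

The forecaster could see the drawn structures, the four bonds that change, the method and the medium. It could see no energy, no length and no bond order from the calculation. The reaction as drawn is `C=[CH2:6].C=C(C)[NH2:1]>>C=C(C)[NH:1][CH:6]=C.[H][H]`. To name the two molecules, partner A is `C=[CH2:6]`, which bears H6 and C6, and partner B is `C=C(C)[NH2:1]`, which bears N1 and H1. N1-C6 forms and H1-H6 forms, while C6-H6 breaks and N1-H1 breaks. The reacting atoms N1, H1, H6 and C6 close a ring of four atoms at the saddle point.

The forecaster reasoned that two strong sigma bonds must be given up, and it mistakenly saw no pi system at hand to carry the electrons, though C6 is an alkene carbon and N1 is conjugated with the enamine double bond. It thought that the square arrangement would force poor overlap between the moving hydrogens and their new partners. The new bond between the two hydrogens was expected to stabilise only once these atoms are close. The forecaster judged that the substituents would relieve none of this, and it thought the methyl group a spectator. The vinylic bond to hydrogen was expected to be the costliest item, so the barrier should sit at the upper end of what four-centre losses of dihydrogen show. The forecaster assumed an energetically unfavourable step, and it inferred that the saddle point would lie toward the products. Both breaking bonds should therefore be considerably stretched there, and the stretch of the bond from carbon to hydrogen was expected to exceed that of the bond from nitrogen to hydrogen.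

Now the calculation, beginning with geometry. The bond from the vinylic carbon to its hydrogen starts with C6-H6 measuring 1.09 Å at the reactant end of the path, and the optimised saddle point has C6-H6 measuring 1.67 Å at the transition state. On that length, the forecast of 1.48 Å for C6-H6 is 0.19 Å shorter than the calculated value. The amine bond enters with N1-H1 measuring 1.02 Å at the reactant end of the path and reaches the saddle point with N1-H1 measuring 1.13 Å at the transition state. The forecast of 1.36 Å for N1-H1 is 0.23 Å longer than the calculated value. The two forming contacts at the same point are H1-H6 measuring 1.40 Å and N1-C6 measuring 1.50 Å. The vibration that carries the system over the top is a single imaginary frequency of 1258i cm-1, and in it H1-H6 makes up 63% of the stretching of the four forming and breaking bonds in the imaginary mode.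

How far has each bond come? A word on terms: by bond order is meant the Wiberg bond order in the IAO basis, by charge the IAO charge, at B3LYP-D3(BJ)/def2-SVP. For the new bond to nitrogen, N1-C6 stands at 78% of its change in bond order at the transition state, and for the vinylic bond to hydrogen, C6-H6 stands at 60% of its change in bond order. For the amine bond, N1-H1 stands at 32% of its change in bond order, and for the dihydrogen bond, H1-H6 stands at 20% of its change in bond order. Over the whole ring, on average the four forming and breaking bonds stand at 48% of their change in bond order. As to where the saddle point lies, the blind forecast that the transition state would be late does not hold: this is a central transition state.

Electrons move between the molecules as well: partner B has given up 0.43 e of charge at the transition state. The hydrogen on carbon goes from H6 with a charge of 0.14 e at the reactant end of the path to H6 with a charge of -0.32 e at the transition state.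

What remains is the energy, and the convention comes with it: what follows is electronic energy at ωB97M-V/def2-TZVP on geometries from B3LYP-D3(BJ)/def2-SVP in the gas phase wherever nothing else is named, with each barrier counted from the separated molecules. Bending the molecules into shape has its own price, and the electronic distortion energy of partner B at B3LYP-D3(BJ)/def2-SVP in the gas phase, 13.5 kcal/mol, is smaller than that of partner A, 87.8 kcal/mol. Against this stands an electronic interaction energy of -18.9 kcal/mol between the two distorted partners at the transition state at B3LYP-D3(BJ)/def2-SVP in the gas phase. On the geometry method itself the result is a barrier of 82.3 kcal/mol in electronic energy above the separated molecules at B3LYP-D3(BJ)/def2-SVP in the gas phase. The step ends with a reaction energy of 11.9 kcal/mol in electronic energy between the separate, relaxed molecules of the two sides at ωB97M-V/def2-TZVP//B3LYP-D3(BJ)/def2-SVP in the gas phase. The answer to the question asked is a barrier of 90.3 kcal/mol in electronic energy above the separated molecules at ωB97M-V/def2-TZVP//B3LYP-D3(BJ)/def2-SVP in the gas phase. Set against this number, the blind forecast of 96.0 kcal/mol for the barrier in electronic energy above the separated molecules at ωB97M-V/def2-TZVP//B3LYP-D3(BJ)/def2-SVP in the gas phase lies 5.7 kcal/mol over the calculated value.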